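Let's put the ring on the board, five atoms around, and write the reaction as drawn beside it: `CC/[CH:4]=[S+:8]/[O-:6].COC(=O)C[C:1]#[CH:3]>>CC[C@H:4]1[S:8][O:6][CH:3]=[C:1]1CC(=O)OC`. We walk around it slowly. C4, S8 and O6 sit in a row in the left-hand molecule, with an ethyl group on C4, a formal plus on S8 and a formal minus on O6. C1 and C3 are the two ends of a triple bond in the other molecule; C3 carries a hydrogen, and C1 carries the methylene of the ester side chain. Two bonds form and close the ring: C4-C1 and O6-C3. C4-S8 drops to a single bond. C1-C3 is drawn triple on the left and double on the right. S8-O6 is drawn single on both sides, and the formal charges are gone on the right.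

As drawn, from left to right, this step is a 1,3-dipolar cycloaddition of a sulfine (a thiocarbonyl oxide) to an alkyne. This sulfine has two forms, and this step starts from the one with the larger group on carbon across from the oxygen; its barrier and reaction energy count from that form alone.

We have one saddle point, and we want to say how high it stands. What number do we write down for it? What happens to that number when we keep the structures and change the level? And where does the path end?

We need a convention before any energy goes on the board: unless something else is named, an energy here is an electronic energy at ωB97M-V/def2-TZVP on geometries from B3LYP-D3(BJ)/def2-SVP in the gas phase and a barrier is counted from the separated molecules. On that footing, the ring closure has a 21.8 kcal/mol barrier at ωB97M-V/def2-TZVP//B3LYP-D3(BJ)/def2-SVP in the gas phase, in electronic energy, above the separated molecules.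

Now we change the level alone. One set of structures, the saddle point and the minima on both sides as optimised at B3LYP-D3(BJ)/def2-SVP, gives a barrier in electronic energy above the separated molecules in the gas phase of 11.0 kcal/mol at B3LYP-D3(BJ)/def2-SVP, 10.9 kcal/mol at B3LYP-D3(BJ)/6-31G(d), 10.7 kcal/mol at PBE0-D3(BJ)/def2-SVP, 15.9 kcal/mol at ωB97X-D/def2-SVP and 21.8 kcal/mol at ωB97M-V/def2-TZVP.

Each of these values can go beside the one from the level that made the geometries, so we take them pair by pair. For the first pair, from B3LYP-D3(BJ)/def2-SVP to B3LYP-D3(BJ)/6-31G(d)//B3LYP-D3(BJ)/def2-SVP the barrier, counted from the separated molecules, moves by 0.1 kcal/mol: the two values count as about the same; both barriers are in electronic energy in the gas phase. For the next pair, from B3LYP-D3(BJ)/def2-SVP to PBE0-D3(BJ)/def2-SVP//B3LYP-D3(BJ)/def2-SVP the barrier, counted from the separated molecules, moves by 0.3 kcal/mol: the two values count as about the same; both barriers are in electronic energy in the gas phase. And for the third pair, from B3LYP-D3(BJ)/def2-SVP to ωB97X-D/def2-SVP//B3LYP-D3(BJ)/def2-SVP the barrier, counted from the separated molecules, rises by 4.9 kcal/mol; both barriers are in electronic energy in the gas phase.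

Now we go on to the end of the path, the finished ring on the right of the board.

The step has a reaction energy of -45.4 kcal/mol at ωB97M-V/def2-TZVP//B3LYP-D3(BJ)/def2-SVP in the gas phase, in electronic energy, between the minima at the two ends of the path. It also has a reaction energy of -54.9 kcal/mol at B3LYP-D3(BJ)/def2-SVP in the gas phase, in electronic energy, between the minima at the two ends of the path.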